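`C[C:3](=[C:9]=O)[CH:4](C)C`

The ring of atoms in which the bonds change holds four atoms at the saddle point, C3, C9, C4 and H4, in this step: `C[C:3](=[C:9]=O)[CH:4](C)C>>C[CH:3]1[C:9](=O)[C:4]1(C)C`. Sorted by what happens to the bonds, this step stands with steps that start from one molecule, from a public data set, recomputed at one level, in which likewise a carbon-carbon bond forms, a carbon-hydrogen bond forms, a carbon-hydrogen bond breaks and a carbon-carbon double bond becomes a single bond. The class takes in which changing bonds share an atom and leaves out all else in a structure; in size the members go up to 9 non-hydrogen atoms.

The reactant is a ketene. C9 is the middle carbon of the ketene unit, with a double bond to oxygen on one side, a double bond to C3 on the other, and no hydrogen. C3 carries a methyl group and an isopropyl group, and C4 is the central carbon of that isopropyl group. Besides its bond to C3, C4 has two methyl groups and one hydrogen, H4. The reactant and the product are isomers, and H4 is the atom that changes its partner. The C4-H4 bond breaks, and the new C3-H4 bond forms. C4-C9 is a new bond as well, and C3-C9 drops to a single bond. The product is a cyclopropanone, with a new three-membered ring of C3, C9 and C4. In that ring C3 bears a methyl group and the former H4, C4 bears two methyl groups, and C9 is the ketone carbon.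

In this class one molecule passes through the saddle point; level, geometries and harmonic frequencies: B3LYP-D3(BJ)/def2-SVP, gas phase; both barriers count from the minimum at the reactant end of the path. Vibrations keep half a quantum each even at absolute zero: the zero-point energy; its change on the way to the saddle point goes into the barrier. A correction of -3.3 kcal/mol leads from this step's barrier of 68.5 kcal/mol in electronic energy to 65.2 kcal/mol with zero-point energy. -3.5 kcal/mol is the median correction over 53 of the class's steps, and -4.1 kcal/mol to -2.7 kcal/mol holds four in five of them; the step told here lies inside that range. The rule to carry over: electronic barrier less 3.5 kcal/mol gives the barrier with zero-point energy, within 0.8 kcal/mol for at least four in five counted steps. Applied here the rule yields 65.0 kcal/mol, the calculation 65.2 kcal/mol; that leaves 0.2 kcal/mol, which is inside the margin.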